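On the left of `COC(=O)[C:1]1=[C:6](c2ccc([N+](=O)[O-])cc2)[CH2:2][N:9]=[N:4][CH2:5]1>>COC(=O)[C:1]([C:6](c1ccc([N+](=O)[O-])cc1)=[CH2:2])=[CH2:5].[N:9]#[N:4]`, a methyl ester group sits on C1 and a para-nitrophenyl group on C6, the two carbons of the ring's carbon-carbon double bond. C5 is the methylene carbon next to C1, and C2 is the methylene carbon next to C6. Neither nitrogen, N4 or N9, carries a substituent.

The step drawn here, read from left to right, is a retro-Diels-Alder loss of dinitrogen from a 3,6-dihydropyridazine to a diene.

The reactant `COC(=O)[C:1]1=[C:6](c2ccc([N+](=O)[O-])cc2)[CH2:2][N:9]=[N:4][CH2:5]1` is a six-membered ring of four carbons and two nitrogens. A double bond joins N4 and N9 inside that ring, N9 is bonded to C2, and N4 is bonded to C5. The product side holds two separate molecules. One is the open-chain diene `[CH2:5]=[C:1]([C:6](=[CH2:2])c1ccc([N+](=O)[O-])cc1)C(=O)OC`, whose four-carbon backbone runs C5, C1, C6, C2. The other is dinitrogen, `[N:9]#[N:4]`, built from N4 and N9 alone. Two bonds break, C2-N9 and C5-N4, and with them every link between the nitrogen pair and carbon is gone. No new bond joins two atoms that were apart in the reactant. C2-C6 rises to a double bond, and C1-C5 rises to a double bond. C6-C1 drops to a single bond, which stands between the two new double bonds of the diene. N4-N9 rises from a double to a triple bond.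

Each reaction energy is the difference between the separate, relaxed molecules of the two sides: what the product side has, less what the reactant side has; the class is one in which one molecule becomes two; geometries, harmonic frequencies and energies are all computed at B3LYP-D3(BJ)/def2-SVP in the gas phase. This step's reaction energy is -29.4 kcal/mol in electronic energy and -33.6 kcal/mol with zero-point energy: a correction of -4.2 kcal/mol. Zero-point energy is what vibrations hold even at absolute zero; where one molecule splits, some of its vibrations turn into translation and rotation of the two parts, which takes from the product side's zero-point energy. Class aside, over 8,144 computed steps in which one molecule becomes two, none larger than 24 non-hydrogen atoms, -3.8 kcal/mol is the median correction, and from -5.0 kcal/mol to -2.4 kcal/mol lie four in five; for a step whose class is not counted, that gives: electronic reaction energy less 3.8 kcal/mol, margin 1.4 kcal/mol. Within the class, over 345 counted steps, the correction has its median at -4.0 kcal/mol; -4.3 kcal/mol to -3.7 kcal/mol holds four of five; this step's own correction lies inside that range. The reaction energy with zero-point energy of a further step of this class is estimated by its electronic reaction energy less 4.0 kcal/mol, the margin being 0.3 kcal/mol (how far that range reaches from its median); it is the correction's spread that the margin measures: how accurate the reaction energy is at this level is another matter. For this step the count of molecules alone leads to -33.2 kcal/mol, the calculation to -33.6 kcal/mol: a gap of 0.4 kcal/mol, inside the count's margin of 1.4 kcal/mol. Worked with the class's median, -29.4 kcal/mol less 4.0 kcal/mol comes to -33.4 kcal/mol, 0.2 kcal/mol from the computed -33.6 kcal/mol, inside the class's margin of 0.3 kcal/mol; the nearer estimate is the class's. This step's electronic reaction energy is better taken from ωB97M-V/def2-TZVP, which on the same geometries gives -36.3 kcal/mol.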